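`CC(C)(C)[C@H:4]([CH:8]=[CH2:1])[N+:3](C)(C)[O-:6]>>CC(C)(C)/[CH:4]=[CH:8]/[CH2:1][O:6][N:3](C)C`

`COC(OC)[C@H:4]([CH:8]=[CH2:1])[N+:3](C)(C)[O-:6]>>COC(OC)/[CH:4]=[CH:8]/[CH2:1][O:6][N:3](C)C`

The pair shown is made of two reactions of a single class: each time, from left to right as drawn, a [2,3]-Meisenheimer rearrangement of an allylic amine oxide.

One group is exchanged between the two reactions, the substituent on C4: a tert-butyl group in the tert-butyl member, a dimethoxymethyl group in the dimethoxymethyl member. The carbon of this group bonded to C4 bears three methyl groups in the tert-butyl member, and two methoxy groups and a hydrogen in the dimethoxymethyl member. The left-hand side of each reaction is an amine oxide, with a formally positive nitrogen N3 that carries two methyl groups, the formally negative oxygen O6 and the carbon C4; C4 is a stereocentre and also bears the vinyl group, whose inner carbon is C8 and whose methylene end is C1. The right-hand side is an uncharged open chain in which O6 stands between N3 and C1. The same changes separate the two sides in both members. C1-O6 forms, and C4-N3 breaks. C1-C8 drops to a single bond, and C8-C4 rises to a double bond, drawn trans. On the left-hand side the exchanged group stands on C4, the atom that holds N3; on the right-hand side it stands on the same atom, now a carbon of the double bond, with C1 and O6 further off along the chain.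

A difference of 1.0 kcal/mol or less is too close to call; above that, the lower reaction energy is the more negative or less positive one; one definition serves both members: right-hand side less left-hand side, taken between the reactant and the product, each at its lowest located minimum; neither kind of energy has structures of its own: structures and harmonic frequencies are those of B3LYP-D3(BJ)/def2-SVP; the four reaction energies are computed at B3LYP-D3(BJ)/def2-SVP for the gas phase; free energy is meant at 298.15 K, with each molecule as an ideal gas at 1 atm.

Taken in electronic energy, the reaction energy is -22.1 kcal/mol in the tert-butyl member's case and -14.2 kcal/mol in the dimethoxymethyl member's; the two differ by 7.9 kcal/mol, with the tert-butyl member the lower.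

The reaction energies in free energy are -25.4 kcal/mol (the tert-butyl member) and -16.0 kcal/mol (the dimethoxymethyl member): a difference of 9.4 kcal/mol, and the tert-butyl member lies lower.

The dimethoxymethyl member's reaction energy less the tert-butyl member's equals the energy of an exchange on paper, in which the dimethoxymethyl member's reaction runs forwards and the tert-butyl member's backwards.

The step from electronic energy to free energy changes the reaction energy of the tert-butyl member by -3.3 kcal/mol and that of the dimethoxymethyl member by -1.8 kcal/mol: the difference goes from +7.9 kcal/mol to +9.4 kcal/mol, a change of 1.5 kcal/mol.

The count for this class covers 128 pairs built from 81 reactions: the median sizes are 1.8 kcal/mol for the shift of a reaction energy and 0.4 kcal/mol for the change of a difference; in eight pairs out of ten the change stays at 0.8 kcal/mol or less; a lower member is named in electronic energy in 81 pairs; in free energy that member stays lower in 70, gives way in none, and the call is too close in 11; this pair was itself counted for the class.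

On a further pair from this class, the difference in electronic energy is kept as the estimate in free energy, with 0.8 kcal/mol either way covering eight cases out of ten; in 70 of the 81 ranked pairs the lower member stays the same; single reaction energies are shifted at least twice as much, 1.8 kcal/mol against 0.4 kcal/mol in the median; the accuracy of the harmonic treatment is not what these counts test.

This pair's own difference changes by 1.5 kcal/mol between the two settings, outside the rule's 0.8 kcal/mol; in electronic energy as in free energy, the lower reaction energy belongs to the tert-butyl member.

How often such an estimate holds was counted on some computed cases of the class; for further cases it may hold less often.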